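Bonds to make in `Fc1c(F)c(F)c([N:6]=[N+:2]=[N-:5])c(F)c1F.CO[CH:7]=[CH2:4]>>CO[C@@H:7]1[N:5]=[N:2][N:6](c2c(F)c(F)c(F)c(F)c2F)[CH2:4]1`: N6-C4 and N5-C7, both new, and none is drawn as cut outright. On the left, N6, N2 and N5 stand in a chain, with the formal plus charge on N2 and the formal minus charge on N5. N6 carries the pentafluorophenyl ring and closes onto C4, the methylene end of the alkene. N5, the terminal nitrogen of the chain, closes onto C7, the carbon with the methoxy group. C4-C7 drops to a single bond, and N6-N2 drops to a single bond. Reading round `CO[C@H:7]1[CH2:4][N:6](c2c(F)c(F)c(F)c(F)c2F)[N:2]=[N:5]1`, the atoms C7, N5, N2, N6 and C4 make a five-membered ring, and none of them carries a formal charge any more. The methoxy group and the five fluorine atoms stay as drawn.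

As drawn, from left to right, this step is a 1,3-dipolar cycloaddition of an azide to an alkene.

At the saddle point the reacting atoms form a ring of five atoms. That saddle point and the minima on both sides were optimised at B3LYP-D3(BJ)/def2-SVP, and every other level below is a single point on those geometries. Open for these notes: how high is the barrier at each level, and what reaction energy comes with it? How far does each barrier lie from the number at the level of the geometries?

Convention for what comes: unless something else is named, an energy here is an electronic energy at B3LYP-D3(BJ)/def2-SVP in the gas phase and a barrier is counted from the separated molecules. The calculation gives a barrier of 15.3 kcal/mol at B3LYP-D3(BJ)/def2-SVP in the gas phase, in electronic energy, above the separated molecules. Reaching the ring product from the two reactants comes with a -24.7 kcal/mol reaction energy at B3LYP-D3(BJ)/def2-SVP in the gas phase, in electronic energy, between the separate, relaxed molecules of the two sides.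

Two of the other levels share one functional and differ in basis set, so take them as a pair. The first of the pair comes to a barrier of 20.5 kcal/mol at M06-2X/6-311+G(d,p)//B3LYP-D3(BJ)/def2-SVP in the gas phase, in electronic energy, above the separated molecules. Beside that stands a -28.8 kcal/mol reaction energy at M06-2X/6-311+G(d,p)//B3LYP-D3(BJ)/def2-SVP in the gas phase, in electronic energy, between the separate, relaxed molecules of the two sides. From B3LYP-D3(BJ)/def2-SVP to M06-2X/6-311+G(d,p)//B3LYP-D3(BJ)/def2-SVP the barrier, counted from the separated molecules, rises by 5.2 kcal/mol; both barriers are in electronic energy in the gas phase.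

The second of the pair comes to a barrier of 24.2 kcal/mol at M06-2X/def2-TZVP//B3LYP-D3(BJ)/def2-SVP in the gas phase, in electronic energy, above the separated molecules. Beside that stands a -24.6 kcal/mol reaction energy at M06-2X/def2-TZVP//B3LYP-D3(BJ)/def2-SVP in the gas phase, in electronic energy, between the separate, relaxed molecules of the two sides. From B3LYP-D3(BJ)/def2-SVP to M06-2X/def2-TZVP//B3LYP-D3(BJ)/def2-SVP the barrier, counted from the separated molecules, rises by 8.9 kcal/mol; both barriers are in electronic energy in the gas phase.

One level is left. It keeps the basis set of the second and swaps the functional. Single points there bring a barrier of 23.4 kcal/mol at ωB97X-D/def2-TZVP//B3LYP-D3(BJ)/def2-SVP in the gas phase, in electronic energy, above the separated molecules. Beside that stands a -25.3 kcal/mol reaction energy at ωB97X-D/def2-TZVP//B3LYP-D3(BJ)/def2-SVP in the gas phase, in electronic energy, between the separate, relaxed molecules of the two sides. From B3LYP-D3(BJ)/def2-SVP to ωB97X-D/def2-TZVP//B3LYP-D3(BJ)/def2-SVP the barrier, counted from the separated molecules, rises by 8.1 kcal/mol; both barriers are in electronic energy in the gas phase.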